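Let us put the step on the board and read it slowly: `CCOC(=O)/[CH:9]=[CH:7]/C.FC(F)(F)[C:2](=[O:3])[O:8][OH:6]>>CCOC(=O)[C@@H:9]1[C@@H:7](C)[O:6]1.FC(F)(F)[C:2]([OH:3])=[O:8]`.

We have three bonds to make and two to break. C7-O6 forms and C9-O6 forms, both to the same oxygen, so a three-membered ring closes on the two alkene carbons. O6-O8 breaks, and that cuts O6 out of the peroxide chain. O6-H6 breaks as well, and H6-O3 forms, so H6 ends up on the oxygen drawn as the carbonyl oxygen of the acid part. The drawing shows further changes: C7-C9 drops to a single bond, O8-C2 gains double-bond character and C2-O3 drops to a single bond. C9 carries the ester group and C7 carries the methyl group, while the trifluoromethyl group stands on C2.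

As drawn, from left to right, this step is an epoxidation of an alkene by a peracid (the Prilezhaev reaction).

So what is open on our board? How high does the saddle point of this step lie above the separated molecules? What does the reaction energy come to? And how far do these two numbers differ from one level of theory to another?

The saddle point and the minima on both sides are optimised at B3LYP-D3(BJ)/def2-SVP, and at the saddle point the ester carbonyl group is s-trans to the reacting double bond. Every other level we use here is a single point on those geometries.

What follows is electronic energy at B3LYP-D3(BJ)/def2-SVP in the gas phase, with each barrier counted from the separated molecules, wherever nothing else is named.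

Our starting number for the step is a 6.9 kcal/mol barrier in electronic energy above the separated molecules at B3LYP-D3(BJ)/def2-SVP in the gas phase. From one side of the equation to the other, the calculation arrives at a -48.2 kcal/mol reaction energy in electronic energy between the separate, relaxed molecules of the two sides at B3LYP-D3(BJ)/def2-SVP in the gas phase.

Two further levels remain, and we take them one at a time, leaving the structures untouched. The first single point gives a 13.1 kcal/mol barrier in electronic energy above the separated molecules at PBE0-D3(BJ)/def2-TZVP//B3LYP-D3(BJ)/def2-SVP in the gas phase. For the two sides of the equation, we write down a -50.9 kcal/mol reaction energy in electronic energy between the separate, relaxed molecules of the two sides at PBE0-D3(BJ)/def2-TZVP//B3LYP-D3(BJ)/def2-SVP in the gas phase. We note the shift beside it on the board: in electronic energy in the gas phase, the change from B3LYP-D3(BJ)/def2-SVP to PBE0-D3(BJ)/def2-TZVP//B3LYP-D3(BJ)/def2-SVP raises the barrier, counted from the separated molecules, by 6.2 kcal/mol.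

The second single point gives an 18.8 kcal/mol barrier in electronic energy above the separated molecules at ωB97M-V/def2-TZVP//B3LYP-D3(BJ)/def2-SVP in the gas phase. For the two sides of the equation, we now have a -50.5 kcal/mol reaction energy in electronic energy between the separate, relaxed molecules of the two sides at ωB97M-V/def2-TZVP//B3LYP-D3(BJ)/def2-SVP in the gas phase. The shift goes on the board as well: in electronic energy in the gas phase, the change from B3LYP-D3(BJ)/def2-SVP to ωB97M-V/def2-TZVP//B3LYP-D3(BJ)/def2-SVP raises the barrier, counted from the separated molecules, by 11.9 kcal/mol.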